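`c1ccc([N+:2](=[CH2:9])[O-:7])cc1.C[C:4](C(F)(F)F)=[CH2:6]`

Let's begin with what you can read straight off the drawing. Take the molecule with the phenyl ring: that ring sits on N2, and N2 is also bonded to O7 and to the methylene carbon C9. The bond from N2 to C9 is drawn double, N2 carries a plus sign and O7 a minus sign. The other molecule has C4 as its substituted carbon, with a methyl group and a trifluoromethyl group on it, and a double bond joins C4 to C6. C6 is a methylene end and bears two hydrogens and no other group.

Write the step out in full: `c1ccc([N+:2](=[CH2:9])[O-:7])cc1.C[C:4](C(F)(F)F)=[CH2:6]>>C[C@@:4]1(C(F)(F)F)[O:7][N:2](c2ccccc2)[CH2:9][CH2:6]1`.

The step drawn here, read from left to right, is a 1,3-dipolar cycloaddition of a nitrone to an alkene.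

One convention for the bonds: bond orders are Wiberg bond orders in the IAO basis.

Now compare the two sides of the arrow. On the right, C9 is bonded to C6 and O7 is bonded to C4, so two bonds form, C9-C6 and O7-C4. Notice that C9 and C6 are both methylene carbons as drawn, and that O7 ends up on the carbon with the two groups. C9-N2 drops to a single bond, and C6-C4 likewise drops to a single bond. The phenyl ring stays on N2, and the methyl and trifluoromethyl groups stay on C4. The product as drawn holds a five-membered ring with one nitrogen, one oxygen and three carbons.

You need one more convention for the energies. The level is B3LYP-D3(BJ)/def2-SVP in the gas phase, the energies are given in electronic energy and a barrier is counted from the complex of the two partners, unless something else is named.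

Keep your eye on two pairs of atoms, C9 with C6 and O7 with C4. In the calculation, once 25% of the stretch of the path in which the bonds change lies behind, the electronic energy at B3LYP-D3(BJ)/def2-SVP in the gas phase has come to 6.2 kcal/mol above the complex of the two partners; C9-C6 measures 2.42 Å (bond order 0.17), O7-C4 measures 2.39 Å (0.13).

Where does the transition state lie? The transition state is reached at 42% of the stretch of the path in which the bonds change.

How high is that saddle point? The calculation gives a barrier of 8.3 kcal/mol at B3LYP-D3(BJ)/def2-SVP in the gas phase, in electronic energy, above the complex of the two partners, next to a barrier of 12.4 kcal/mol at ωB97M-V/def2-TZVP//B3LYP-D3(BJ)/def2-SVP in the gas phase, in electronic energy, above the complex of the two partners.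

Is it early or late? Early or late is judged here by the bond orders: on average the two forming bonds have come 32% of their way at the transition state (early under 40%, late over 60%), which makes it early; the place on the way, in per cent of the stretch, is a second measure.

At the transition state, C9, N2, O7, C4 and C6 form a ring of five atoms, and the shape is endo, with the methyl group on C4 as the reference group. The path runs in one stage.

Now go past the saddle point and look again at C9-C6 and O7-C4. On the computed path, once 74% of the stretch of the path in which the bonds change lies behind, the electronic energy at B3LYP-D3(BJ)/def2-SVP in the gas phase has come to 6.2 kcal/mol below the complex of the two partners; C9-C6 measures 1.70 Å (bond order 0.86), O7-C4 measures 1.95 Å (0.60).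

The point at 74% of that stretch is not the path's end: its energy stands 25.5 kcal/mol above the minimum at the product end of the path. For the step as drawn, the calculation arrives at a -31.7 kcal/mol reaction energy at B3LYP-D3(BJ)/def2-SVP in the gas phase, in electronic energy, between the minima at the two ends of the path.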